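`[H]/N=[C:4](/N)[NH:7][CH:3](O)O`

On C3 of the reactant sit two hydroxyl groups and a hydrogen, H3, and the fourth bond of C3 goes to N7; N7 carries one hydrogen of its own and links C3 to C4, and C4 bears an imine nitrogen and an amino group: `[H]/N=[C:4](/N)[NH:7][CH:3](O)O>>O[C:3](O)=[NH:7].[H]/N=[CH:4]/N`. A class here gathers steps in which the same bonds change; in this step a carbon-hydrogen bond forms, a carbon-hydrogen bond breaks, a carbon-nitrogen bond breaks and a carbon-nitrogen single bond becomes a double bond; its fellow members are steps that start from one molecule, from two public data sets, recomputed here. Membership goes by the changing bonds and by which of them share an atom, not by what else the molecule bears; the largest member has 10 non-hydrogen atoms. The reactant is a single open chain of seven non-hydrogen atoms, with no ring as drawn. C4 has three nitrogens around it, C3 has two oxygens and one nitrogen, and H3 is the only hydrogen on carbon anywhere in the molecule. C3 and C4 are not bonded to each other: N7 stands between them, so H3 has to reach a carbon two bonds away from C3. C3-H3 breaks and C4-H3 forms. In the same step N7-C4 breaks, which splits the chain in two, and C3-N7 rises to a double bond. At the saddle point C3, N7, C4 and H3 form a ring of four atoms. Two molecules result. The one with four non-hydrogen atoms has C3 bearing its two hydroxyl groups and doubly bonded to N7. The one with three has the former H3 on C4 in the place that N7 held. One level throughout, B3LYP-D3(BJ)/def2-SVP, geometries and harmonic frequencies included; 298.15 K, an ideal gas at 1 atm; in this class one molecule passes through the saddle point; each barrier is taken from the minimum at the reactant end of the path. From electronic to Gibbs free energy a barrier adds three changes: zero-point energy, thermal enthalpy, and entropy times minus the temperature. In free energy the barrier of this step reads 89.9 kcal/mol, in electronic energy 94.2 kcal/mol: they differ by the correction, -4.3 kcal/mol. 83 steps counted for the class: a median correction of -3.5 kcal/mol, four in five between -5.1 kcal/mol and -2.4 kcal/mol; this step's correction lies inside that range. With only the electronic barrier of a further step in hand: take off 3.5 kcal/mol, keep 1.6 kcal/mol as margin; at least four of five counted steps lay inside. Here: 94.2 kcal/mol less 3.5 kcal/mol leaves 90.7 kcal/mol, against 89.9 kcal/mol computed: 0.8 kcal/mol apart, inside the margin.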